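`COC(=O)[CH-:5][S@+:6](C)[CH2:1][C:3](Cl)=[CH2:2]`

Notes to self, start from the drawing. C5 carries the ester group and a formal negative charge. It is bonded to S6, which carries a formal positive charge, a methyl group and the allyl chain through C1. C3 carries the chlorine and a double bond to C2.

The step as drawn: `COC(=O)[CH-:5][S@+:6](C)[CH2:1][C:3](Cl)=[CH2:2]>>COC(=O)[C@@H:5]([CH2:2][C:3](Cl)=[CH2:1])[S:6]C`

C2-C5 forms and C1-S6 breaks. C3-C1 rises to a double bond, and C2-C3 drops to a single bond. S6 ends up neutral, with its methyl group and C5 as its two neighbours.

As drawn, from left to right, this step is a [2,3]-sigmatropic rearrangement of an allylic sulfonium or ammonium ylide.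

One would expect the ester on C5 to stabilise the carbanion, and that should raise the barrier relative to an unstabilised ylide. The same ester should also make the step somewhat less exothermic. The forecaster reasoned that the chlorine on C3 would make the alkene a better acceptor toward C5, and that this would help the forming C2-C5 bond. The forecaster argued that the main driving force would be the collapse of the ylide into a neutral closed-shell molecule. The forecaster concluded that the step would have a barrier set by these effects and would release energy.

Convention for these notes: the level is ωB97M-V/def2-TZVP//B3LYP-D3(BJ)/def2-SVP in the gas phase and the energies are given in electronic energy, unless something else is named; a barrier is counted from the reactant at its lowest located minimum.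

So how high is the climb? The calculation finds a 16.5 kcal/mol barrier in electronic energy above the reactant at its lowest located minimum at ωB97M-V/def2-TZVP//B3LYP-D3(BJ)/def2-SVP in the gas phase. The blind forecast of 16.0 kcal/mol for the barrier in electronic energy above the reactant at its lowest located minimum at ωB97M-V/def2-TZVP//B3LYP-D3(BJ)/def2-SVP in the gas phase lies 0.5 kcal/mol under the calculated value and counts as a hit.

Now the kinds of energy, one rung at a time. Zero-point energy comes in next, and the step then has a 15.5 kcal/mol barrier in electronic energy with zero-point energy above the reactant at its lowest located minimum at ωB97M-V/def2-TZVP//B3LYP-D3(BJ)/def2-SVP in the gas phase. Going from electronic energy to electronic energy with zero-point energy at B3LYP-D3(BJ)/def2-SVP in the gas phase moves the barrier, counted from the reactant at its lowest located minimum, by 1.0 kcal/mol, which counts as about the same. Enthalpy is the following rung, where the step has a 15.4 kcal/mol barrier in enthalpy above the reactant at its lowest located minimum at ωB97M-V/def2-TZVP//B3LYP-D3(BJ)/def2-SVP in the gas phase. Going from electronic energy to enthalpy at B3LYP-D3(BJ)/def2-SVP in the gas phase lowers the barrier, counted from the reactant at its lowest located minimum, by 1.1 kcal/mol. Free energy comes after that, harmonic to begin with, and the step has a 15.8 kcal/mol barrier in free energy (harmonic, 1 atm) above the reactant at its lowest located minimum at ωB97M-V/def2-TZVP//B3LYP-D3(BJ)/def2-SVP in the gas phase. Going from electronic energy to free energy (harmonic, 1 atm) at B3LYP-D3(BJ)/def2-SVP in the gas phase moves the barrier, counted from the reactant at its lowest located minimum, by 0.7 kcal/mol, which counts as about the same.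

Low modes need a definition: the treatment after Grimme gives each vibration an entropy between that of a harmonic oscillator and that of a free rotor, closer to the rotor the softer the vibration, while zero-point energy and enthalpy stay harmonic. With that treatment the step has a 15.7 kcal/mol barrier in free energy (low modes after Grimme, 1 atm) above the reactant at its lowest located minimum at ωB97M-V/def2-TZVP//B3LYP-D3(BJ)/def2-SVP in the gas phase. Going from electronic energy to free energy (low modes after Grimme, 1 atm) at B3LYP-D3(BJ)/def2-SVP in the gas phase moves the barrier, counted from the reactant at its lowest located minimum, by 0.8 kcal/mol, which counts as about the same.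

The standard state is the remaining choice. The harmonic count there comes to a 15.8 kcal/mol barrier in free energy (harmonic, 1 M) above the reactant at its lowest located minimum at ωB97M-V/def2-TZVP//B3LYP-D3(BJ)/def2-SVP in the gas phase. The low-mode count comes to a 15.7 kcal/mol barrier in free energy (low modes after Grimme, 1 M) above the reactant at its lowest located minimum at ωB97M-V/def2-TZVP//B3LYP-D3(BJ)/def2-SVP in the gas phase.

Where does the count start? From the other starting point, the step has a 16.5 kcal/mol barrier in electronic energy above the minimum at the reactant end of the path at ωB97M-V/def2-TZVP//B3LYP-D3(BJ)/def2-SVP in the gas phase.

Last, where the step leads. I note a reaction energy in electronic energy between the minima at the two ends of the path at B3LYP-D3(BJ)/def2-SVP in the gas phase that comes to -37.7 kcal/mol. The path shows a reaction energy in electronic energy between the minima at the two ends of the path at ωB97M-V/def2-TZVP//B3LYP-D3(BJ)/def2-SVP in the gas phase that comes to -35.2 kcal/mol. The step shows a reaction energy in electronic energy between the separate, relaxed molecules of the two sides at ωB97M-V/def2-TZVP//B3LYP-D3(BJ)/def2-SVP in the gas phase that comes to -35.2 kcal/mol. As for the overall energy of the step, the blind forecast of -33.0 kcal/mol for the reaction energy in electronic energy between the separate, relaxed molecules of the two sides at ωB97M-V/def2-TZVP//B3LYP-D3(BJ)/def2-SVP in the gas phase lies 2.2 kcal/mol over the calculated value.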